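`CC[NH+:3](CC)[BH3-:5].C[N:1]=[CH2:8]`

What sits on the reacting atoms? N3 bears two ethyl groups, the hydrogen H3 and B5, and it carries a formal positive charge. B5 bears H5 and two further hydrogens, and it carries a formal negative charge. In the partner, N1 bears a methyl group and is double-bonded to C8, a methylene end. Drawn in full, the step is `CC[NH+:3](CC)[BH3-:5].C[N:1]=[CH2:8]>>CC[N:3](CC)[BH2:5].C[NH:1][CH3:8]`. As drawn, from left to right, this step is a transfer of two hydrogens from an amine borane to an imine. Which bonds have to change? The H3-N3 and B5-H5 bonds break and the H3-N1 and H5-C8 bonds form, and C8-N1 drops to a single bond.

What could be foreseen from this alone? The forecaster pictured a hydridic H5 on B5 and a protic H3 on N3 meeting an electrophilic C8 and a basic N1. The forecaster reasoned that a cyclic transfer should avoid charged intermediates. It expected the ethyl groups to make N3 a poorer proton donor, which would raise the barrier. For the overall change it expected a clear release of energy, since a weak boron-hydrogen bond and a nitrogen-hydrogen bond on a cationic centre would give way to a carbon-hydrogen bond and a neutral nitrogen-hydrogen bond.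

Before any height is named, the convention needs stating: here the level is ωB97M-V/def2-TZVP//B3LYP-D3(BJ)/def2-SVP in the gas phase, energies are told in electronic energy and a barrier is measured from the separated molecules, save where something else is named. How high is the saddle point, then? The calculation gives a 14.5 kcal/mol barrier at ωB97M-V/def2-TZVP//B3LYP-D3(BJ)/def2-SVP in the gas phase, in electronic energy, above the separated molecules. The blind forecast of 22.0 kcal/mol for the barrier in electronic energy above the separated molecules at ωB97M-V/def2-TZVP//B3LYP-D3(BJ)/def2-SVP in the gas phase turned out 7.5 kcal/mol too high.

Is that the barrier, or only one kind of it? Zero-point energy is the vibrational energy that a molecule keeps even in its lowest state. Once it is included, the count comes to a 12.6 kcal/mol barrier at ωB97M-V/def2-TZVP//B3LYP-D3(BJ)/def2-SVP in the gas phase, in electronic energy with zero-point energy, above the separated molecules. Enthalpy is the next kind to ask about, and it stands at a 12.0 kcal/mol barrier at ωB97M-V/def2-TZVP//B3LYP-D3(BJ)/def2-SVP in the gas phase, in enthalpy, above the separated molecules. Free energy needs two further choices, the treatment of low modes and the standard state. With harmonic modes the calculation arrives at a 24.7 kcal/mol barrier at ωB97M-V/def2-TZVP//B3LYP-D3(BJ)/def2-SVP in the gas phase, in free energy (harmonic, 1 atm), above the separated molecules. Grimme's treatment gives the same saddle point a 25.1 kcal/mol barrier at ωB97M-V/def2-TZVP//B3LYP-D3(BJ)/def2-SVP in the gas phase, in free energy (low modes after Grimme, 1 atm), above the separated molecules. Changing the standard state leaves two values, a 22.8 kcal/mol barrier at ωB97M-V/def2-TZVP//B3LYP-D3(BJ)/def2-SVP in the gas phase, in free energy (harmonic, 1 M), above the separated molecules and a 23.2 kcal/mol barrier at ωB97M-V/def2-TZVP//B3LYP-D3(BJ)/def2-SVP in the gas phase, in free energy (low modes after Grimme, 1 M), above the separated molecules.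

And from where should the count start? The two partners also form a complex, which offers a second zero. Counted from there, the step has a 24.7 kcal/mol barrier at ωB97M-V/def2-TZVP//B3LYP-D3(BJ)/def2-SVP in the gas phase, in electronic energy, above the complex of the two partners. The same zero in free energy yields a 24.1 kcal/mol barrier at ωB97M-V/def2-TZVP//B3LYP-D3(BJ)/def2-SVP in the gas phase, in free energy (harmonic, 1 M), above the complex of the two partners.

Where does the step lead? The path ends with a reaction energy of -20.9 kcal/mol at ωB97M-V/def2-TZVP//B3LYP-D3(BJ)/def2-SVP in the gas phase, in electronic energy, between the minima at the two ends of the path. A second level offers a reaction energy of -21.2 kcal/mol at B3LYP-D3(BJ)/def2-SVP in the gas phase, in electronic energy, between the minima at the two ends of the path. The molecules show a reaction energy of -27.5 kcal/mol at ωB97M-V/def2-TZVP//B3LYP-D3(BJ)/def2-SVP in the gas phase, in electronic energy, between the separate, relaxed molecules of the two sides. The blind forecast of -24.0 kcal/mol for the reaction energy in electronic energy between the separate, relaxed molecules of the two sides at ωB97M-V/def2-TZVP//B3LYP-D3(BJ)/def2-SVP in the gas phase turned out 3.5 kcal/mol too high.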